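Which bonds change in the step `COC[C:2]([C-:1](C#N)[N+:5](C(C)C)=[CH2:6])=[O:3]>>COC[C:2]1=[C:1](C#N)[N:5](C(C)C)[CH2:6][O:3]1`, where does its transition state lie, and how high is its barrier?

The drawn reactant has a chain of atoms, and each reacting atom has its own neighbours. C1 bears the cyano group and is joined to N5 on one side and to the carbonyl carbon C2 on the other. C2 bears the methoxymethyl group and the carbonyl oxygen O3, and O3 has no other neighbour. N5 bears the isopropyl group and is double-bonded to C6, a methylene end with two hydrogens and no substituent. As drawn, from left to right, this step is a ring closure of an acyl azomethine ylide to a 4-oxazoline.

The new bond is C6-O3, and it joins the two ends of the chain. The drawn product has a five-membered ring with one oxygen and one nitrogen in it. As drawn, no bond breaks. C2-O3 drops to a single bond, N5-C6 drops to a single bond, and C1-C2 rises to a double bond. The cyano, methoxymethyl and isopropyl groups stay on the atoms that carried them.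

Three questions are open. Which end of the new bond gives up electrons as the ring closes? How long is C6-O3 at the transition state? Have the ring bonds begun to change in the same step, or does C6-O3 change alone?

The charges are IAO charges and the bond orders are of Wiberg's kind, in the IAO basis. On the two atoms of the new bond, the calculation has C6 with a charge of -0.19 e at the reactant end of the path and O3 with a charge of -0.47 e. Next come C6 with a charge of -0.02 e at the transition state and O3 with a charge of -0.44 e.

Now the geometry of the saddle region. The optimised structure has C6-O3 at 2.01 Å, against C6-O3 at 1.46 Å at the product end of the path. In bond order, C6-O3 stands at 36% of its change in bond order at the transition state, with a bond order of 0.38 for C6-O3. The other ring bonds show a bond order of 1.37 for C1-C2, a bond order of 1.44 for N5-C6 and a bond order of 1.43 for C2-O3.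

Where does this point lie between reactant and product? This is an early transition state, and the path has a single stage.

That leaves the energy: how high is the climb, and where does the step end? Unless something else is named, barriers are counted from the reactant at its lowest located minimum and given in free energy (low modes after Grimme, 1 atm), in the gas phase, at B3LYP-D3(BJ)/def2-SVP. The ring closure has to pass a barrier that comes to 8.2 kcal/mol in free energy (low modes after Grimme, 1 atm) above the reactant at its lowest located minimum at B3LYP-D3(BJ)/def2-SVP in the gas phase. The step ends with a reaction energy that comes to -2.8 kcal/mol in free energy (low modes after Grimme, 1 atm) between the reactant and the product, each at its lowest located minimum at B3LYP-D3(BJ)/def2-SVP in the gas phase.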